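Exam question: follow the step `CC[C@@H]1[C@@H](C(=O)OC)[C@H:8]2[CH:9]=[N:4][C@@H:2]1[N:5]=[N:3]2>>CC[C@@H]1[C@@H](C(=O)OC)[CH:8]=[CH:9][N:4]=[CH:2]1.[N:3]#[N:5]` from its reactant end to its product end, and state the height of its barrier and the place of its transition state.

Answer. The reactant end is the bicycle `CC[C@@H]1[C@@H](C(=O)OC)[C@H:8]2[CH:9]=[N:4][C@@H:2]1[N:5]=[N:3]2`, and the reading starts from its atoms. C8 and C2 are the two bridgehead carbons. Three bridges of two atoms each run between them. One bridge is C9 and N4, joined by a double bond, with C9 bonded to C8 and N4 bonded to C2. Another is N3 and N5, also joined by a double bond, with N3 bonded to C8 and N5 bonded to C2. The remaining bridge is a pair of saturated carbons: the one bonded to C8 carries the ester group, and the one bonded to C2 carries the ethyl group. Each of the three rings of the bicycle has six members.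

As drawn, from left to right, this step is a retro-Diels-Alder loss of dinitrogen from the bicyclic adduct of an azine and an alkene.

Comparing the two sides of the drawing shows which bonds must go. C8-N3 breaks and N5-C2 breaks. The bridge of N3 and N5 leaves as `[N:3]#[N:5]`, and N3-N5 rises to a triple bond. In the ring that stays, `CC[C@H]1[CH:2]=[N:4][CH:9]=[CH:8][C@@H]1C(=O)OC`, C8-C9 rises to a double bond, C2-N4 rises to a double bond and N4-C9 drops to a single bond. That ring has six members. The two carbons with the ester group and the ethyl group keep their groups and stay saturated.

Three things are open: how high the barrier stands, where the transition state lies, and what the two breaking bonds look like beyond it.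

What follows is electronic energy at B3LYP-D3(BJ)/def2-SVP in the gas phase wherever nothing else is named, with each barrier counted from the minimum at the reactant end of the path. Bond orders are Wiberg bond orders in the IAO basis and charges are IAO charges.

The two bonds to watch are C8-N3, between the bridgehead C8 and N3, and N5-C2, between N5 and the bridgehead C2. The calculation finds that at 2% of the stretch of the path in which the bonds change the electronic energy at B3LYP-D3(BJ)/def2-SVP in the gas phase is 1.6 kcal/mol above the minimum at the reactant end of the path, with C8-N3 at 1.59 Å (bond order 0.87), N5-C2 at 1.55 Å (0.88).

How high is the barrier? The climb comes out as a 7.3 kcal/mol barrier at B3LYP-D3(BJ)/def2-SVP in the gas phase, in electronic energy, above the minimum at the reactant end of the path. Beside it stands a 10.6 kcal/mol barrier at ωB97M-V/def2-TZVP//B3LYP-D3(BJ)/def2-SVP in the gas phase, in electronic energy, above the minimum at the reactant end of the path.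

Where does the transition state lie? Early or late is judged here by the bond orders: on average the two breaking bonds have come 38% of their way at the transition state (early under 40%, late over 60%), which makes it early; the place on the way, in per cent of the stretch, is a second measure. At the transition state, C8-N3 and N5-C2 are about equally far along. The path has a single stage.

C8 and C2 are the atoms that hold the departing bridge. What do C8-N3 and N5-C2 look like on the other side of the transition state? On the computed path, at 97% of the stretch of the path in which the bonds change the electronic energy at B3LYP-D3(BJ)/def2-SVP in the gas phase is 20.4 kcal/mol below the minimum at the reactant end of the path, with C8-N3 at 2.51 Å (bond order 0.05), N5-C2 at 2.47 Å (0.06).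

In the calculation, the path goes on beyond the point at 97% of that stretch: the energy there is still 11.9 kcal/mol above the minimum at the product end of the path. The step as a whole has a reaction energy of -32.3 kcal/mol at B3LYP-D3(BJ)/def2-SVP in the gas phase, in electronic energy, between the minima at the two ends of the path.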